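At the reactant end of the path, before any bond has started to change, the whole step stands drawn in one line: `CC(C)[C:9]1=[CH:3][C:10](=[O:4])[C:1](=[O:8])[O:2]1>>CC(C)[C:9]([CH:3]=[C:10]=[O:4])=[O:2].[C-:1]#[O+:8]`.

As drawn, from left to right, this step is a loss of carbon monoxide from a furan-2,3-dione to an alpha-oxoketene.

What is the molecule on the left? It is a single ring of five atoms. Going round it, O2 is bonded to C1, C1 to C10, C10 to C3, C3 to C9, and C9 back to O2. Two carbonyl groups stand side by side in this ring: C1 bears O8, C10 bears O4, and C1 and C10 are bonded directly to each other. A carbon-carbon double bond joins C9 and C3, and the ring oxygen O2 links C9 to the carbonyl carbon C1.

What sits on these atoms? C9 bears an isopropyl group, the one carbon substituent on the ring. C3 bears a single hydrogen. C1 and C10 carry their carbonyl oxygens and their ring neighbours, and nothing else. O2 has just its two ring neighbours, C1 and C9.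

Which bonds break? Two of them: O2-C1 and C1-C10. These are the two ring bonds at C1, so the ring opens and C1 leaves with O8 as carbon monoxide. No new bond forms between atoms that were unbonded on the left.

What becomes of the bonds that remain? O2-C9 rises to a double bond, and O2 ends as the oxygen of a ketone carbonyl at C9. C3-C9 drops to a single bond. C10-C3 rises to a double bond, and C10 ends as the central carbon of the ketene, bonded to C3 and O4. C1-O8 rises to the triple bond of carbon monoxide. Every atom of the old ring stands in at least one bond that changes. The isopropyl group stays on C9 and the hydrogen stays on C3 across the whole step.

How high does the path climb, and how far have the two breaking bonds come at its saddle point?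

At B3LYP-D3(BJ)/def2-SVP in the gas phase: electronic energies, counted from the minimum at the reactant end of the path; a bond's progress is the share made of its change in Wiberg bond order between the path's two ends. 28.4 kcal/mol up to the saddle point, +19.2 kcal/mol from end to end of the path. The saddle point has O2-C1 at 2.06 Å (bond order 0.26) and C1-C10 at 2.07 Å (bond order 0.37).

The 158 steps of its class, computed alike, have a median of 69% for how far the two breaking bonds have come at the saddle point, and eight of ten lie between 65% and 74%; here it is 66% on the mean: this step lies at the lower edge of that span. Halved at the median of their reaction energies, +18.8 kcal/mol, these steps show a median of 67% at the saddle points of the less uphill half and of 72% in the other half: in this class the bonds have come less far at the saddle points of the less uphill steps; this step is of the more uphill half. Beside two other classes computed alike, from the most downhill on, each with its median reaction energy and the median of how far the bonds have come at its saddle points: a diimide reduction of an alkene, 222 steps: -71.4 kcal/mol, 21%; a 4 pi electrocyclic ring closure of a pentadienyl cation, 43 steps: -19.5 kcal/mol, 29%; this step's class, 158 steps: +18.8 kcal/mol, 69%. Of every 100 steps of this step's class 78 have the bond in O2-C1's place further along at the saddle point, 0 the one in C1-C10's place, and in 22 the two are level or no call can be made; in this step O2-C1 is the further along.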